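Two bonds are at stake in `C/[C-:6]=C(\N)[N+:8](C)(C)[CH2:7]C>>C/[C:6](=C(\N)[N:8](C)C)[CH2:7]C`: C7-C6 forms and C7-N8 breaks. Let us read the left side slowly. C6 carries a formal negative charge and a methyl group, and it is double-bonded to a carbon that holds an amino group and N8. N8 carries the formal positive charge, two methyl groups and the ethyl group whose methylene end is C7. C6 and N8 are not bonded to each other; that one carbon stands between them. On the right, C7 is bonded to C6, N8 keeps its two methyl groups, and neither formal charge remains.

The saddle point and the minima on both sides were optimised at B3LYP-D3(BJ)/def2-SVP, and every other level we use is a single point on those structures. How high is the barrier for this shift of the ethyl group at each level, and how many kilocalories separate one level's number from another's?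

Before we write anything down, the level is B3LYP-D3(BJ)/def2-SVP in the gas phase and the energies are given in electronic energy, unless something else is named; a barrier is counted from the minimum at the reactant end of the path. Our starting entry on the board is a barrier in electronic energy above the minimum at the reactant end of the path at B3LYP-D3(BJ)/def2-SVP in the gas phase that comes to 32.1 kcal/mol. Beside it we put a barrier in electronic energy above the minimum at the reactant end of the path at B3LYP/def2-SVP//B3LYP-D3(BJ)/def2-SVP in the gas phase that comes to 31.6 kcal/mol. The next single point supplies a barrier in electronic energy above the minimum at the reactant end of the path at M06-2X/def2-TZVP//B3LYP-D3(BJ)/def2-SVP in the gas phase that comes to 40.0 kcal/mol. For the last one we write a barrier in electronic energy above the minimum at the reactant end of the path at ωB97M-V/def2-TZVP//B3LYP-D3(BJ)/def2-SVP in the gas phase that comes to 39.0 kcal/mol.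

Now the other end of the path: what does the whole step come to at these same levels? We begin the second column with a reaction energy of -71.7 kcal/mol in electronic energy between the minima at the two ends of the path at B3LYP-D3(BJ)/def2-SVP in the gas phase. Under it goes a reaction energy of -73.3 kcal/mol in electronic energy between the minima at the two ends of the path at B3LYP/def2-SVP//B3LYP-D3(BJ)/def2-SVP in the gas phase. The third line carries a reaction energy of -66.0 kcal/mol in electronic energy between the minima at the two ends of the path at M06-2X/def2-TZVP//B3LYP-D3(BJ)/def2-SVP in the gas phase. The column closes with a reaction energy of -66.4 kcal/mol in electronic energy between the minima at the two ends of the path at ωB97M-V/def2-TZVP//B3LYP-D3(BJ)/def2-SVP in the gas phase.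

Back to the barrier, and to the differences, taken in the same order. At B3LYP-D3(BJ)/def2-SVP, in electronic energy, the D3(BJ) dispersion term moves the barrier, counted from the minimum at the reactant end of the path, by 0.5 kcal/mol, which counts as about the same. What about the remaining two levels? Set against B3LYP-D3(BJ)/def2-SVP, M06-2X/def2-TZVP//B3LYP-D3(BJ)/def2-SVP raises the barrier, counted from the minimum at the reactant end of the path, by 7.9 kcal/mol, both in electronic energy in the gas phase. We finish the board with one more line. Set against B3LYP-D3(BJ)/def2-SVP, ωB97M-V/def2-TZVP//B3LYP-D3(BJ)/def2-SVP raises the barrier, counted from the minimum at the reactant end of the path, by 7.0 kcal/mol, both in electronic energy in the gas phase.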